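The alcohol `[CH3:4][OH:7]` has C4 bonded to O7 and to three hydrogens, H4 among them, and O7 bears H7. The carbonyl partner `C[C:5](CC(F)(F)F)=[O:8]` has C5 double-bonded to O8, and C5 also carries a methyl group and a methylene group that bears the trifluoromethyl group. The whole step is `[CH3:4][OH:7].C[C:5](CC(F)(F)F)=[O:8]>>[CH2:4]=[O:7].C[C@@H:5](CC(F)(F)F)[OH:8]`. The step drawn here, read from left to right, is an uncatalysed transfer of two hydrogens from an alcohol to a carbonyl group. Two bonds form, H4-C5 and H7-O8, and two break, H4-C4 and O7-H7. C4-O7 rises to a double bond, and C5-O8 drops to a single bond.

What has to be known before anyone quotes a barrier for this? Which kind of energy is meant, and from which starting point is it counted? How high is the saddle point in each case, and where does the step end?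

What follows is electronic energy at ωB97M-V/def2-TZVP on geometries from B3LYP-D3(BJ)/def2-SVP in the gas phase wherever nothing else is named, with each barrier counted from the separated molecules. On this footing, the step has a barrier in electronic energy above the separated molecules at ωB97M-V/def2-TZVP//B3LYP-D3(BJ)/def2-SVP in the gas phase that comes to 32.1 kcal/mol.

Is bare electronic energy enough? Adding the vibrations at their lowest level, the calculation finds a barrier in electronic energy with zero-point energy above the separated molecules at ωB97M-V/def2-TZVP//B3LYP-D3(BJ)/def2-SVP in the gas phase that comes to 29.7 kcal/mol. And enthalpy? Here the step has a barrier in enthalpy above the separated molecules at ωB97M-V/def2-TZVP//B3LYP-D3(BJ)/def2-SVP in the gas phase that comes to 28.6 kcal/mol. With free energy, the same saddle point carries a barrier in free energy (harmonic, 1 atm) above the separated molecules at ωB97M-V/def2-TZVP//B3LYP-D3(BJ)/def2-SVP in the gas phase that comes to 41.7 kcal/mol.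

How are the soft vibrations handled? The treatment after Grimme gives each vibration an entropy between that of a harmonic oscillator and that of a free rotor, closer to the rotor the softer the vibration, while zero-point energy and enthalpy stay harmonic. That treatment yields a barrier in free energy (low modes after Grimme, 1 atm) above the separated molecules at ωB97M-V/def2-TZVP//B3LYP-D3(BJ)/def2-SVP in the gas phase that comes to 42.1 kcal/mol.

Does the standard state matter? The harmonic treatment now yields a barrier in free energy (harmonic, 1 M) above the separated molecules at ωB97M-V/def2-TZVP//B3LYP-D3(BJ)/def2-SVP in the gas phase that comes to 39.8 kcal/mol. Low modes treated after Grimme bring a barrier in free energy (low modes after Grimme, 1 M) above the separated molecules at ωB97M-V/def2-TZVP//B3LYP-D3(BJ)/def2-SVP in the gas phase that comes to 40.2 kcal/mol.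

And the starting point of the count? How far apart do the two zeros lie? Counted from the complex of the two partners the barrier in electronic energy at B3LYP-D3(BJ)/def2-SVP in the gas phase is 12.6 kcal/mol higher than counted from the separated molecules. One caution: in a basis of this size each partner borrows the other's basis functions once the two are close, which lowers the complex and the transition state by a few kcal/mol against the separated molecules (basis-set superposition).

What does the climb cost from the complex itself? The step has a barrier in electronic energy above the complex of the two partners at ωB97M-V/def2-TZVP//B3LYP-D3(BJ)/def2-SVP in the gas phase that comes to 39.5 kcal/mol. Free energy from this zero gives a barrier in free energy (harmonic, 1 M) above the complex of the two partners at ωB97M-V/def2-TZVP//B3LYP-D3(BJ)/def2-SVP in the gas phase that comes to 37.3 kcal/mol.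

Where does the step lead? The path has a reaction energy of 8.0 kcal/mol in electronic energy between the minima at the two ends of the path at ωB97M-V/def2-TZVP//B3LYP-D3(BJ)/def2-SVP in the gas phase. It also has a reaction energy of 9.6 kcal/mol in electronic energy between the minima at the two ends of the path at B3LYP-D3(BJ)/def2-SVP in the gas phase.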